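In `O=C([SiH3])c1ncco1` the carbonyl carbon bears a silyl group and an oxazol-2-yl ring; in `O=C([SiH3])c1cccc([N+](=O)[O-])c1` it bears a silyl group and a 3-nitrophenyl ring. Labelled for the oxazol-2-yl member, the step is `c1coc([C:3](=[O:9])[SiH3:1])n1>>c1coc([C:3][O:9][SiH3:1])n1`. Si1-O9 forms and Si1-C3 breaks. C3-O9 drops to a single bond. The group that varies stands directly on C3, the atom at which Si1-C3 breaks. In the oxazol-2-yl ring the attached carbon lies between the ring oxygen and the ring nitrogen. In the 3-nitrophenyl ring the nitro group stands meta to the ring carbon that carries C3.

The forecaster reasoned that the electron pair of Si1-C3 would stay largely on C3. Groups that draw electron density out of C3 should then ease the shift. The nitro group was thought to reach C3 mainly by induction and only in weakened form through the ring. The forecaster judged the oxazol-2-yl ring a stronger pull on C3 through its electron-poor attached carbon and through conjugation. The ring nitrogen should also support the migrating silicon as Si1-C3 stretches. The forecaster expected the oxazol-2-yl member to have the lower barrier. It also guessed how wide the gap would be.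

What follows is electronic energy at ωB97M-V/def2-TZVP on geometries from B3LYP-D3(BJ)/def2-SVP in the gas phase wherever nothing else is named, with each barrier counted from the reactant at its lowest located minimum. The blind forecast that the oxazol-2-yl member would have the lower barrier does not hold: the barrier in electronic energy above the reactant at its lowest located minimum at ωB97M-V/def2-TZVP//B3LYP-D3(BJ)/def2-SVP in the gas phase for the oxazol-2-yl member, 33.5 kcal/mol, is higher than that for the 3-nitrophenyl member, 29.4 kcal/mol. As to the size of the gap, the blind forecast of 2.0 kcal/mol for the gap by which the oxazol-2-yl member would lie below the other, both barriers taken in electronic energy above the reactant at its lowest located minimum at ωB97M-V/def2-TZVP//B3LYP-D3(BJ)/def2-SVP in the gas phase, came out 6.1 kcal/mol too large. In the calculation, the barrier in electronic energy above the reactant at its lowest located minimum at ωB97M-V/def2-TZVP//B3LYP-D3(BJ)/def2-SVP in the gas phase of the 3-nitrophenyl member lies 4.1 kcal/mol below that of the oxazol-2-yl member.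

The transition states come next. By bond order is meant the Wiberg bond order in the IAO basis, at B3LYP-D3(BJ)/def2-SVP. The varied group stands on C3. The bond to ask about next is Si1-C3. Si1-C3 at the transition state of the 3-nitrophenyl member, 2.05 Å, is longer than that bond at the transition state of the oxazol-2-yl member, 2.01 Å. The partner bond at silicon is Si1-O9. The two members are about the same in the Si1-O9 distance and the synchronicity, all at the transition state. Taking the two changing bonds as a pair, the mean share of their change in bond order that the two forming and breaking bonds have made at the transition state of the 3-nitrophenyl member, 55%, is larger than that at the transition state of the oxazol-2-yl member, 49%. Along the path, the transition state is central in both members.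

The step ends at `[SiH3:1][O:9][C:3]c1ncco1` and `O=[N+]([O-])c1cccc([C:3][O:9][SiH3:1])c1`, with C3 bound only to O9 and its ring. For these end points, the reaction energy in electronic energy between the separate, relaxed molecules of the two sides at ωB97M-V/def2-TZVP//B3LYP-D3(BJ)/def2-SVP in the gas phase for the oxazol-2-yl member, 28.7 kcal/mol, is higher than that for the 3-nitrophenyl member, 26.4 kcal/mol. For the level of the geometries, the barrier in electronic energy above the reactant at its lowest located minimum at B3LYP-D3(BJ)/def2-SVP in the gas phase for the 3-nitrophenyl member, 36.3 kcal/mol, is lower than that for the oxazol-2-yl member, 39.4 kcal/mol.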